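The forecaster thought first of a ring closure in which the two ends of a conjugated chain meet. In the reactant `C/[CH:4]=[C:8](O)\[C:9](O)=[N:5]\N` the chain runs from C4 through C8 and C9 to N5. C4 carries a methyl group, C8 and C9 each carry a hydroxy group, and N5 carries an amino group. In the product `C[CH:4]1[N:5](N)[C:9](O)=[C:8]1O` the new bond C4-N5 closes a ring of four atoms. C8-C4 drops to a single bond, C9-C8 rises to a double bond, and C9-N5 drops to a single bond.

The forecaster reasoned that closing so small a ring from an open chain should be difficult. It reasoned that the ends of the chain would have to rotate to bring C4 and N5 into overlap. The methyl group on C4 was expected to get in the way slightly as C4 pyramidalizes. The forecaster argued that the two hydroxy groups would push electron density toward the ends of the chain, but that their place on the inner carbons would limit the help. The amino group was expected to make N5 somewhat more nucleophilic. The forecaster concluded that the barrier should be that of a typical four-membered ring closure, reduced only slightly. The forecaster judged that the product would lie above the reactant in energy. From this the forecaster inferred that the saddle point should look like the product, with the ring largely made and the forming bond already short.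

The geometry comes first. In the optimised saddle point the reacting atoms form a ring of four atoms, with a C4-N5 distance of 2.05 Å at the transition state. On this length, the forecast of 2.02 Å for C4-N5 is 0.03 Å shorter than the calculated value and counts as a hit. The closed ring shows a C4-N5 distance of 1.52 Å at the product end of the path.

How far have the bonds come at the saddle point? For the quantities that answer this, charges are IAO charges and bond orders are Wiberg bond orders in the IAO basis, at B3LYP-D3(BJ)/def2-SVP. The new contact has reached a C4-N5 bond order of 0.52 at the transition state, and C4-N5 stands at 53% of its change in bond order. Around the ring the calculation finds a C8-C4 bond order of 1.20, a C9-C8 bond order of 1.45 and a C9-N5 bond order of 1.24. As for the course of these changes, along the path the bonds change in one stage. The carbon end of the chain goes from C4 with a charge of -0.19 e at the reactant end of the path to C4 with a charge of -0.06 e at the transition state. The nitrogen end goes from N5 with a charge of -0.23 e at the reactant end of the path to N5 with a charge of -0.19 e at the transition state. Regarding the place of the saddle point on the path, the blind forecast that the transition state would be late does not hold: the transition state is central.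

The energies remain. By convention, energies are given in electronic energy at ωB97M-V/def2-TZVP//B3LYP-D3(BJ)/def2-SVP in the gas phase, unless something else is named, and a barrier is counted from the minimum at the reactant end of the path. The ring closure has a reaction energy of 29.2 kcal/mol in electronic energy between the minima at the two ends of the path at ωB97M-V/def2-TZVP//B3LYP-D3(BJ)/def2-SVP in the gas phase. The climb to the saddle point appears as a barrier in electronic energy above the minimum at the reactant end of the path at ωB97M-V/def2-TZVP//B3LYP-D3(BJ)/def2-SVP in the gas phase that comes to 51.7 kcal/mol. The blind forecast of 40.0 kcal/mol for the barrier in electronic energy above the minimum at the reactant end of the path at ωB97M-V/def2-TZVP//B3LYP-D3(BJ)/def2-SVP in the gas phase lies 11.7 kcal/mol under the calculated value.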